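Start with what you can read off the two drawings. In `CC(C)/[CH:9]=[S+:8]/[O-:6]` an isopropyl group sits on C9, C9 is doubly bonded to S8, and S8 carries O6, with a formal plus on sulfur and a formal minus on oxygen. In `COC(OC)[C:5]#[CH:7]` the triple bond runs between C5 and C7. C5 bears a carbon with two methoxy groups, and C7 bears a hydrogen. So you have two reacting ends on one molecule, C9 and O6, and two on the other, C5 and C7. How many ways can they pair up? Two.

On the substituted carbon at carbon path, `CC(C)/[CH:9]=[S+:8]/[O-:6].COC(OC)[C:5]#[CH:7]>>COC(OC)[C:5]1=[CH:7][O:6][S:8][C@H:9]1C(C)C`, C9-C5 forms and O6-C7 forms, and you arrive at `COC(OC)[C:5]1=[CH:7][O:6][S:8][C@H:9]1C(C)C`. Walk round that ring and you meet C5, C7, O6, S8 and C9, five atoms, with the isopropyl-bearing carbon next to the carbon that holds the two methoxy groups on their own carbon. On the substituted carbon at oxygen path, `CC(C)/[CH:9]=[S+:8]/[O-:6].COC(OC)[C:5]#[CH:7]>>COC(OC)[C:5]1=[CH:7][C@H:9](C(C)C)[S:8][O:6]1`, C9-C7 forms and O6-C5 forms, and you arrive at `COC(OC)[C:5]1=[CH:7][C@H:9](C(C)C)[S:8][O:6]1`. This ring is also five atoms, but now the order is C5, C7, C9, S8 and O6, so C5 sits on oxygen and C7 stands between C5 and C9. In both drawn products C9-S8 drops to a single bond, and the triple bond between C5 and C7 has become a double bond.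

What is open? How far has each new bond come at each transition state? How high is each barrier, counted from the same pair of molecules? And in what do the two transition states differ?

You need one convention for the bonds: by bond order is meant the Wiberg bond order in the IAO basis, by charge the IAO charge, at B3LYP-D3(BJ)/def2-SVP. Each transition state has the reacting atoms in a ring of five atoms. Take the substituted carbon at carbon path now. How far have its two new bonds come? C9-C5 has covered 32% of the way to its product bond order at the transition state of the substituted carbon at carbon path, and O6-C7 has covered 29% of the way to its product bond order. Now the substituted carbon at oxygen path, with its own pair of new bonds. C9-C7 has covered 35% of the way to its product bond order at the transition state of the substituted carbon at oxygen path, and O6-C5 has covered 24% of the way to its product bond order.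

How high are the barriers? You need the convention for energies here: energies are given in electronic energy at ωB97M-V/def2-TZVP//B3LYP-D3(BJ)/def2-SVP in the gas phase, unless something else is named, and a barrier is counted from the separated molecules. Both paths share that zero, so you can set them next to each other. The barrier in electronic energy above the separated molecules at ωB97M-V/def2-TZVP//B3LYP-D3(BJ)/def2-SVP in the gas phase on the substituted carbon at oxygen path, 20.3 kcal/mol, and that on the substituted carbon at carbon path, 19.6 kcal/mol, are about the same. What separates them in numbers? The barrier in electronic energy above the separated molecules at ωB97M-V/def2-TZVP//B3LYP-D3(BJ)/def2-SVP in the gas phase of the substituted carbon at carbon path and that of the substituted carbon at oxygen path lie 0.7 kcal/mol apart, which counts as about the same. Is there a verdict between the two? The substituted carbon at carbon path and the substituted carbon at oxygen path lie too close to name a winner.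

Turn to the two products, each measured against the same starting pair. The reaction energy in electronic energy between the separate, relaxed molecules of the two sides at ωB97M-V/def2-TZVP//B3LYP-D3(BJ)/def2-SVP in the gas phase on the substituted carbon at oxygen path, -57.2 kcal/mol, and that on the substituted carbon at carbon path, -56.5 kcal/mol, are about the same.

Now go back to the transition states, one question at a time. Where do they stand along their paths? The transition state is early in both paths. How do the two new bonds of the substituted carbon at carbon path stand to each other? At the transition state of the substituted carbon at carbon path, C9-C5 and O6-C7 are about equally far along.

What about the charges? Begin with the carbon that carries the isopropyl group. The charge on C9 at the transition state of the substituted carbon at oxygen path, -0.27 e, and that at the transition state of the substituted carbon at carbon path, -0.26 e, are about the same. Next, look at the oxygen. The charge on O6 at the transition state of the substituted carbon at oxygen path, -0.72 e, is more negative than that at the transition state of the substituted carbon at carbon path, -0.69 e. And the two carbons of the former triple bond? On the one side you find -0.11 e on C5 at the transition state of the substituted carbon at carbon path and -0.11 e on C7. On the other side you find -0.24 e on C7 at the transition state of the substituted carbon at oxygen path and 0.03 e on C5.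

One more pair of barriers remains, from the method behind the geometries, and you can set it beside the pair you have already seen. The barrier in electronic energy above the separated molecules at B3LYP-D3(BJ)/def2-SVP in the gas phase on the substituted carbon at carbon path, 8.2 kcal/mol, is lower than that on the substituted carbon at oxygen path, 10.1 kcal/mol.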